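`CC(C)/[CH:2]=[S+:4]/[O-:6].C1CC([CH:5]=[CH2:7])C1>>CC(C)[C@@H:2]1[S:4][O:6][C@@H:5](C2CCC2)[CH2:7]1`

`CC(C)/[CH:2]=[S+:4]/[O-:6].Brc1ccc([CH:5]=[CH2:7])cc1>>CC(C)[C@@H:2]1[S:4][O:6][C@@H:5](c2ccc(Br)cc2)[CH2:7]1`

As drawn, from left to right, either reaction is a 1,3-dipolar cycloaddition of a sulfine (a thiocarbonyl oxide) to an alkene.

Same in both: the sulfine, with C2 double-bonded to S4 and O6 attached to S4, a formal plus on S4 and a formal minus on O6. C2 carries an isopropyl group and one hydrogen. The other partner is in each case an alkene with one substituent: C5 holds one hydrogen and the group, and C7 is the bare methylene end.

Bonds, once for both reactions: C2-C7 forms, joining the sulfine carbon to the methylene end, and O6-C5 forms, joining the oxygen to the substituted alkene carbon. C2-S4 drops to a single bond, and C7-C5 drops to a single bond. No bond breaks outright as drawn, and the formal charges are gone in the product.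

The one change is the group on C5. In the cyclobutyl member it is a saturated four-membered carbon ring, attached through one ring carbon. In the 4-bromophenyl member it is a benzene ring, attached through one ring carbon, with bromine on the carbon opposite. So the group sits directly on an atom that takes a new bond.

Each product is a saturated five-membered ring running C2, S4, O6, C5, C7 and back to C2. The isopropyl group stays on C2, the member's group stays on C5, and C7 is the ring methylene between them. C2 and C5 are stereocentres.

Each structure is the one optimised in the gas phase, with the solvent model added by a single-point calculation; the two barriers have the same kind of zero: the separated molecules; a gap is called only where it is larger than 1.0 kcal/mol; every barrier below is an electronic energy at B3LYP-D3(BJ)/def2-SVP.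

In the gas phase the barrier is 7.3 kcal/mol for the cyclobutyl member and 6.0 kcal/mol for the 4-bromophenyl member; the gap is 1.3 kcal/mol, and the lower barrier is the 4-bromophenyl member's.

The cyclobutyl member's barrier stands at 9.1 kcal/mol and the 4-bromophenyl member's at 7.1 kcal/mol in a conductor-like polarizable continuum model of acetonitrile, a gap of 2.0 kcal/mol with the 4-bromophenyl member as the lower.

From the gas phase to the conductor-like model of acetonitrile the cyclobutyl member's barrier moves by +1.8 kcal/mol and the 4-bromophenyl member's by +1.1 kcal/mol; the gap between the two, counted as the 4-bromophenyl member's barrier less the cyclobutyl member's, changes from -1.3 kcal/mol to -2.0 kcal/mol, by 0.7 kcal/mol.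

Over 436 counted pairs, made of 356 reactions of this class, barriers move by 2.2 kcal/mol in the median, gaps by 0.7 kcal/mol, each taken without its sign; in eight of ten pairs the gap moves by 1.1 kcal/mol at most; of the 297 pairs whose gap is called in the gas phase, the order in the conductor-like model of acetonitrile is the same in 252, the reverse in none and too close to call in 45; this pair is among those counted.

Where a further pair of the class comes in, the gap in the gas phase stands for the gap in the conductor-like model of acetonitrile, give or take 1.1 kcal/mol in eight cases of ten; a barrier by itself moves by 2.2 kcal/mol in the median, at least twice as far as a gap (0.7 kcal/mol); how true the continuum model is lies outside these numbers.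

This pair's own move of the gap, 0.7 kcal/mol, lies within the 1.1 kcal/mol that covers eight cases of ten; the 4-bromophenyl member has the lower barrier in the gas phase and in the conductor-like model of acetonitrile alike: the order holds.

How often such an estimate holds was counted on some computed cases of the class; for further cases it may hold less often.

The members are compared by their exo transition states, and the endo ones are left out. Oxidised sulfur needs a larger basis than def2-SVP. Outside that comparison, on the same geometries, the more reliable ωB97M-V/def2-TZVP gives gas-phase barriers of 18.2 kcal/mol for the cyclobutyl member and 17.6 kcal/mol for the 4-bromophenyl member.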